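Across the step, every molecule here keeps all of its atoms and bonds, and the drawing of the end repeats the drawing of the start. The step, each time, is the passage of two linked aromatic rings through one plane. All the numbers that follow come from one procedure, applied in the same way to each structure. The energies and geometries rest on the neural network potential OrbMol v2. Each example is introduced by what its moving part carries and by the atoms that flank that bond, before any energy is given. The first example is `O(C)c1ccc(cc1)C[O:5][c:4]1n[nH][c:6]([c:7]1-[c:8]1[cH:1]n(C(=O)C)c2[c:3]1cccc2)C`, molecule A. A pyrazole ring, with a ring nitrogen carrying a hydrogen, is joined at C7 to the indole carbon C8, and the indole nitrogen carries an acetyl group. The ether oxygen O5 leads through a methylene group to a benzene ring with a methoxy group on its opposite side. Of the four atoms beside the axis of molecule A, C3 belongs to a fused ring, C1 bears a hydrogen, C4 bears an ether oxygen and C6 bears a methyl group. In the flat form of molecule A C4 lines up with C1, and C6 with C3. The second example is `C(O[c:15]1sc2ccc[cH:9][c:10]2[c:11]1-[c:16]1[c:13]([C:12]#N)ccc[cH:14]1)C(F)(F)F`, molecule B. Here a benzene ring is joined at C16 to C11 of a benzothiophene, whose sulfur sits in the five-membered ring. The ether chain ends in a trifluoromethyl group. Around C16-C11 of molecule B, C14 bears a hydrogen, C13 bears a cyano group, C10 belongs to a fused ring and C15 bears an ether oxygen. At the top C13 of molecule B faces C10 and C14 faces C15. The third example is `O=c1[c:21]([c:22]([o:18]c2c1cccc2)-[c:17]1[c:20]2ccccc2cc[cH:19]1)[O:24][C@@H]1O[C@@H]([C@@H](OC(=O)C)[C@H](OC(C)=O)[C@H]1OC(=O)C)COC(C)=O`, molecule C. A chromone, with its ring carbonyl group, is joined at C22 to C17 of a naphthalene. The ether oxygen O24 links the chromone to a sugar ring, and that ring carries acetate groups on its remaining positions and on its side chain. Around C22-C17 of molecule C, C21 bears an ether oxygen, O18 is bare, C20 belongs to a fused ring and C19 bears a hydrogen. Going through the plane brings C21 of molecule C past C19 and O18 past C20. How do the barriers of the set rank? These molecules differ in more than the groups beside the axis. Each barrier below belongs to its own structure and its own path. Energies are gas-phase electronic energy, counted from the starting minimum. The energy profile gives a barrier of 4.1 kcal/mol for molecule A. A single starting conformer stands behind each barrier. The twist about C7-C8 of molecule A reads 0° at the top, against about 45° at the outset and about 45° at the finish. On the edge where C4 of molecule A faces C1, the closest contact at the top is O5···H1 at 2.16 Å. The end of molecule A lies at 0.4 kcal/mol against the start, which counts as level. The calculation next finds a climb of 20.1 kcal/mol to the saddle point for molecule B. The twist about C16-C11 of molecule B reads 6° at the top, against about 60° at the outset and about 60° at the finish. Where C13 of molecule B passes C10, the nearest approach is C12···H9 at 2.09 Å. The end of molecule B lies at 0.0 kcal/mol against the start, which counts as level. The last profile passes through a saddle point 14.2 kcal/mol above the start for molecule C. At the top the angle between the two ring planes of molecule C comes to 5°; it is about 55° at the outset and about 55° at the finish. At the top, where C21 of molecule C meets C19, O24···H19 is down to 2.01 Å. End minus start of molecule C is 0.3 kcal/mol, too little to call one the lower. Each molecule has a single located saddle point here, and others may exist. These values all rest on one treatment. The potential mimics ωB97M-V with def2-TZVPD. Set side by side, the barriers settle the order. Ranked by rising barrier: molecule A, molecule C, molecule B.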